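The forecaster judged the carbonyl carbon of the aldehyde to be the electrophilic end of the carbonyl. Let us draw what it was looking at: `C/[CH:5]=[CH:8]/[CH:1]=[CH2:2].Fc1cccc([CH:3]=[O:9])c1>>C[C@H:5]1[CH:8]=[CH:1][CH2:2][C@H:3](c2cccc(F)c2)[O:9]1`. The step drawn here, read from left to right, is a hetero-Diels-Alder reaction of a diene with a heterodienophile. To keep the roles straight, partner A is `[CH2:2]=[CH:1]/[CH:8]=[CH:5]/C`, which bears C1, C2, C5 and C8, and partner B is `[O:9]=[CH:3]c1cccc(F)c1`, which bears C3 and O9.

Reading the drawing slowly, we see C5 carrying the methyl group, C2 as a methylene end, and C3 carrying the fluorinated ring. Two bonds form, C2-C3 and C5-O9, and they close a six-membered ring with one oxygen in it. In the same step C1-C8 rises to a double bond, while C2-C1, C8-C5 and C3-O9 each drop to a single bond.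

Now we follow the forecaster's reasoning from these structures. The forecaster reasoned that C2 would be the most nucleophilic and least hindered end of the diene. It expected C2-C3 to be fairly short at the saddle point because that end should meet the electrophilic carbon readily. The forecaster thought oxygen a poor bonding partner at long range. It reasoned that the methyl group on C5 would hinder the approach, and it expected C5-O9 to stay much longer. The forecaster concluded that the geometry as a whole would look central, with one bond well developed and the other lagging. For the height of the climb, the forecaster reasoned that the meta fluorine would pull some electron density out of the carbonyl. It still judged an aryl aldehyde to be a weak dienophile without a Lewis acid, and it reasoned toward its barrier from that weakness.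

Now the calculation. On the board we sketch the saddle point of this exo path, where the reacting atoms form a ring of six atoms. The optimised structure has a single imaginary frequency of 507i cm-1, and along the path the bonds change in one stage.

We begin with the carbon-carbon contact, where the saddle point shows C2-C3 measuring 2.08 Å at the transition state. The forecast of 2.02 Å for C2-C3 was 0.06 Å too short, which counts as a hit. Turning to the oxygen side of the ring, we find C5-O9 measuring 1.99 Å. The forecast of 2.45 Å for C5-O9 was 0.46 Å too long. For scale, the closed ring has C2-C3 measuring 1.54 Å at the product end of the path and C5-O9 measuring 1.42 Å.

To follow the bonds we turn to bond orders, and the bond orders are of Wiberg's kind, in the IAO basis and the charges are IAO charges, at B3LYP-D3(BJ)/def2-SVP. The forming bonds show C2-C3 with a bond order of 0.46 at the transition state and C5-O9 with a bond order of 0.37. Along the carbon chain of partner A we read C1-C8 with a bond order of 1.46, C2-C1 with a bond order of 1.41 and C8-C5 with a bond order of 1.39. In partner B we see C3-O9 with a bond order of 1.40. C2-C3 stands at 47% of its change in bond order, and C5-O9 stands at 39% of its change in bond order. On average the two forming bonds stand at 43% of their change in bond order, with a synchronicity of 0.91 at the transition state. The blind forecast that the transition state would be central holds: the transition state is central.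

Energies now. Unless something else is named, an energy here is an electronic energy at ωB97X-D/def2-TZVP on geometries from B3LYP-D3(BJ)/def2-SVP in the gas phase and a barrier is counted from the separated molecules. End to end, the step comes with a reaction energy of -22.8 kcal/mol at ωB97X-D/def2-TZVP//B3LYP-D3(BJ)/def2-SVP in the gas phase, in electronic energy, between the separate, relaxed molecules of the two sides. Which pair of frontier orbitals do we draw together? The gap from the HOMO of partner B to the LUMO of partner A at B3LYP-D3(BJ)/def2-SVP, 6.5 eV, is larger than the gap from the HOMO of partner A to the LUMO of partner B at B3LYP-D3(BJ)/def2-SVP, 4.0 eV. And what does it cost to bend each partner into its shape at the saddle point? The electronic distortion energy of partner B at B3LYP-D3(BJ)/def2-SVP in the gas phase, 13.0 kcal/mol, is smaller than that of partner A, 27.9 kcal/mol. The 27.9 kcal/mol of electronic energy to distort partner A, the 13.0 kcal/mol of electronic energy to distort partner B and the electronic interaction energy of -22.0 kcal/mol between them add up to the barrier of 18.9 kcal/mol in electronic energy above the separated molecules at B3LYP-D3(BJ)/def2-SVP in the gas phase. The climb we came for is a 25.4 kcal/mol barrier at ωB97X-D/def2-TZVP//B3LYP-D3(BJ)/def2-SVP in the gas phase, in electronic energy, above the separated molecules. The blind forecast of 27.0 kcal/mol for the barrier in electronic energy above the separated molecules at ωB97X-D/def2-TZVP//B3LYP-D3(BJ)/def2-SVP in the gas phase was 1.6 kcal/mol too high, which counts as a hit.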